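`C/[C:6](c1ccccc1)=[S+:4]\[O-:3].FC(F)(F)[C:7]#[CH:9]>>C[C@:6]1(c2ccccc2)[S:4][O:3][CH:9]=[C:7]1C(F)(F)F`

`C/[C:6](C1OCCO1)=[S+:4]\[O-:3].FC(F)(F)[C:7]#[CH:9]>>C[C@@:6]1(C2OCCO2)[S:4][O:3][CH:9]=[C:7]1C(F)(F)F`

Taken from left to right as drawn, the one reaction is a 1,3-dipolar cycloaddition of a sulfine (a thiocarbonyl oxide) to an alkyne and so is the other.

The single change between the two structures is the group on C6: a phenyl ring in the phenyl member, a 1,3-dioxolan-2-yl ring in the 1,3-dioxolan-2-yl member. The left-hand side of each reaction holds two molecules. One is the sulfine, with the carbon-sulfur double bond C6-S4, a formal positive charge on S4 and a formal negative charge on O3, which is bonded to S4; C6 also bears a methyl group. The other is an alkyne, with the triple bond C7-C9, a trifluoromethyl group on C7 and a hydrogen on C9. The right-hand side holds one neutral molecule, a ring of five atoms running C6, S4, O3, C9, C7 and back to C6. This ring has two bonds that the left-hand side lacks: C6-C7 and O3-C9 are new. No connection between atoms is gone. C6-S4 drops to a single bond, C7-C9 is a double bond on the right-hand side, and the formal charges are absent there. The changed group sits directly on C6 on both sides: on the left-hand side on the carbon of the carbon-sulfur double bond, on the right-hand side on the ring atom bonded to S4 and C7. In the 1,3-dioxolan-2-yl member, the atom attached to C6 is the carbon between the two oxygens of the group.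

The four reaction energies are electronic energies, computed for the gas phase; right-hand side less left-hand side, taken between the separate, relaxed molecules of the two sides: that is either member's reaction energy; structures are not part of the comparison: reactants and products are those optimised at B3LYP-D3(BJ)/def2-SVP for both levels; a difference of 1.0 kcal/mol or less is too close to call; above that, the lower reaction energy is the more negative or less positive one. The reaction energies at B3LYP-D3(BJ)/def2-SVP are -64.7 kcal/mol (the phenyl member) and -73.1 kcal/mol (the 1,3-dioxolan-2-yl member), so that the 1,3-dioxolan-2-yl member lies 8.4 kcal/mol lower. For the reaction energy at ωB97M-V/def2-TZVP the calculation returns -54.1 kcal/mol for the phenyl member and -60.2 kcal/mol for the 1,3-dioxolan-2-yl member; the 1,3-dioxolan-2-yl member's reaction energy is the lower of the two, by 6.1 kcal/mol. The difference, the 1,3-dioxolan-2-yl member's reaction energy less the phenyl member's, is what a formal exchange would cost or give: the 1,3-dioxolan-2-yl member's reaction forwards together with the phenyl member's backwards. As the level changes, the phenyl member's reaction energy shifts by +10.6 kcal/mol, the 1,3-dioxolan-2-yl member's by +12.9 kcal/mol; the difference reads -8.4 kcal/mol at B3LYP-D3(BJ)/def2-SVP and -6.1 kcal/mol at ωB97M-V/def2-TZVP and so changes by 2.3 kcal/mol. In this class, where 566 pairs of 461 reactions are counted, 0.6 kcal/mol is the median size of a difference's change, 11.6 kcal/mol that of a reaction energy's shift; in eight pairs out of ten the change is 1.8 kcal/mol or less; of 435 pairs with a lower member at B3LYP-D3(BJ)/def2-SVP, that member is still the lower at ωB97M-V/def2-TZVP in 374, the other one in none, and the call is too close in 61; that count includes this pair. If a further pair from the class is to be judged, the difference at B3LYP-D3(BJ)/def2-SVP is kept as the estimate at ωB97M-V/def2-TZVP, with 1.8 kcal/mol either way covering eight cases out of ten; the lower member stays the lower in 374 of 435 pairs that can be ranked; one reaction energy alone shifts by 11.6 kcal/mol in the median, at least double the 0.6 kcal/mol of a difference; whether either level is right in itself, these counts do not say. Held against that rule, this pair's difference changes by 2.3 kcal/mol, outside the rule's 1.8 kcal/mol; at B3LYP-D3(BJ)/def2-SVP as at ωB97M-V/def2-TZVP, the lower reaction energy belongs to the 1,3-dioxolan-2-yl member.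

How often such an estimate holds was counted on some computed cases of the class; for further cases it may hold less often.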